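`[CH2:8]=[O+:1][O-:3].CS[C:4](C)=[CH2:7]>>CS[C:4]1(C)[CH2:8][O:1][O:3][CH2:7]1`

`[CH2:8]=[O+:1][O-:3].C[C:4](c1ccccc1)=[CH2:7]>>C[C:4]1(c2ccccc2)[CH2:8][O:1][O:3][CH2:7]1`

One class holds both reactions shown: taken from left to right as drawn, either one is a 1,3-dipolar cycloaddition of a carbonyl oxide to an alkene.

One swap separates the two drawings: the methylthio member carries a methylthio group on C4, and the phenyl member carries a phenyl group on that atom. Left-hand side, both members: two separate molecules. One is the carbonyl oxide, with C8 double-bonded to the central O1, which bears the positive charge, and with the negative charge on the end atom O3. The other is the alkene, with C4 double-bonded to the methylene end C7. Right-hand side, both members: one molecule, holding a five-membered ring of three carbons and two neighbouring oxygens. Reading round that ring gives C4, C8, O1, O3, C7 and back to C4. Two bonds are new on this side: C8-C4 forms and O3-C7 forms. As drawn, no atom pair loses its bond outright: C8-O1 drops to a single bond, and C4-C7 drops to a single bond. Both formal charges are gone. Now the changed group. On the left it sits on C4, an alkene carbon. On the right it sits on C4 as well, now a ring carbon bonded to C8 and C7. On each side, then, it stands directly on an atom whose bonds change.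

What is compared throughout is the electronic reaction energy in the gas phase; one definition serves both members: right-hand side less left-hand side, taken between the separate, relaxed molecules of the two sides; the four numbers rest on the structures optimised at B3LYP-D3(BJ)/def2-SVP; lower means more negative or less positive, and a lower member is named only where the two differ by more than 1.0 kcal/mol.

At M06-2X/def2-TZVP the methylthio member shows a reaction energy of -66.2 kcal/mol, the phenyl member one of -67.3 kcal/mol; the two differ by 1.1 kcal/mol, with the phenyl member the lower.

The methylthio member's reaction energy at ωB97M-V/def2-TZVP amounts to -66.5 kcal/mol, the phenyl member's to -67.5 kcal/mol; the two differ by 1.0 kcal/mol: too close to call.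

The phenyl member's reaction energy less the methylthio member's equals the energy of an exchange on paper, in which the phenyl member's reaction runs forwards and the methylthio member's backwards.

From M06-2X/def2-TZVP to ωB97M-V/def2-TZVP, -0.3 kcal/mol is the shift of the methylthio member's reaction energy and -0.2 kcal/mol that of the phenyl member's; the difference was -1.1 kcal/mol and becomes -1.0 kcal/mol: a change of 0.1 kcal/mol.

The count for this class covers 196 pairs built from 175 reactions: 0.3 kcal/mol is the median size of a difference's change, 0.3 kcal/mol that of a reaction energy's shift; in eight pairs out of ten the change is 0.5 kcal/mol or less; 128 pairs can be ranked at M06-2X/def2-TZVP, and at ωB97M-V/def2-TZVP the ranking is unchanged in 121, reversed in none and lost, as too close, in 7; this pair was itself counted.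

Looking ahead to the next pair of this class, the difference at ωB97M-V/def2-TZVP can be put equal to the one at M06-2X/def2-TZVP, a rule that is off by 0.5 kcal/mol or less eight times out of ten; of the 128 ranked pairs the ranking survives in 121; here the difference is no steadier than a single reaction energy, whose median shift is 0.3 kcal/mol against 0.3 kcal/mol; the 0.5 kcal/mol reflects how the differences scatter, not how accurate either level is.

Carried over unchanged, this pair's difference would be off by 0.1 kcal/mol, within the 0.5 kcal/mol allowed; at M06-2X/def2-TZVP the lower reaction energy belongs to the phenyl member; at ωB97M-V/def2-TZVP the call is too close.

How often such an estimate holds was counted on some computed cases of the class; for further cases it may hold less often.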